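Let us start from the drawing, `C[C:6]#[N+:3][CH2-:5].C/[CH:2]=[CH:4]/C1OCCO1>>C[C:6]1=[N:3][CH2:5][C@H:4](C2OCCO2)[C@H:2]1C`, and look at what sits on the reacting atoms. Partner A is `[CH2-:5][N+:3]#[C:6]C`, which bears N3, C5 and C6, and partner B is `C/[CH:2]=[CH:4]/C1OCCO1`, which bears C2 and C4. We see a methyl group on C6, and N3 links C6 to the methylene end C5. As drawn, N3 bears the formal positive charge and C5 the formal negative one. On the alkene, C2 carries a methyl group and C4 carries the dioxolane ring. As drawn, from left to right, this step is a 1,3-dipolar cycloaddition of a nitrile ylide to an alkene.

Two bonds have to form, C6-C2 and C5-C4, and none has to break. C2-C4 drops to a single bond, and N3-C6 drops from a triple to a double bond. The new ring runs through C6, N3, C5, C4 and C2.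

Here is what a forecaster expected from these structures alone. The forecaster reasoned that the alkene would be a poor acceptor. It reasoned that the barrier should be moderate rather than low. The forecaster reasoned that C6 would act as the nucleophilic end and reach C2 first, while C5 would lag and close the ring later. Attack at C2 should build negative character at C4, where the acetal could help. The forecaster expected C6-C2 to be clearly the more advanced bond and C5-C4 to be considerably longer.

Now we go to the saddle point itself. In the optimised structure we find C6-C2 at 2.41 Å and C5-C4 at 2.53 Å at the transition state. The forecast of 2.20 Å for C6-C2 turned out 0.21 Å too short. As for the other distance, the forecast of 2.60 Å for C5-C4 turned out 0.07 Å too long, which counts as a hit. Where do these two bonds end up? The finished ring has a C6-C2 distance of 1.53 Å at the product end of the path and a C5-C4 distance of 1.55 Å.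

How far has each bond come, then? The charges are IAO charges and the bond orders are of Wiberg's kind, in the IAO basis, at B3LYP-D3(BJ)/def2-SVP. The calculation has a C6-C2 bond order of 0.24 at the transition state and a C5-C4 bond order of 0.21. C6-C2 has covered 24% of the way to its product bond order, and C5-C4 has covered 22% of the way to its product bond order. The old alkene bond stands at a C2-C4 bond order of 1.65. The saddle point is early. Along the path C6-C2 and C5-C4 change together, and along the path the bonds change in one stage. On the sequence of the two bonds, the blind forecast that C6-C2 would be further along than C5-C4 at the transition state does not hold: C6-C2 and C5-C4 are about equally far along at the transition state.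

Only now do we ask how high the step is. Unless something else is named, barriers are counted from the complex of the two partners and given in electronic energy, in the gas phase, at ωB97M-V/def2-TZVP//B3LYP-D3(BJ)/def2-SVP. We arrive at an 11.0 kcal/mol barrier in electronic energy above the complex of the two partners at ωB97M-V/def2-TZVP//B3LYP-D3(BJ)/def2-SVP in the gas phase. The blind forecast of 13.0 kcal/mol for the barrier in electronic energy above the complex of the two partners at ωB97M-V/def2-TZVP//B3LYP-D3(BJ)/def2-SVP in the gas phase turned out 2.0 kcal/mol too high, which counts as a hit.

What does it cost to bend each partner into shape? The electronic distortion energy of partner A at B3LYP-D3(BJ)/def2-SVP in the gas phase, 9.8 kcal/mol, is larger than that of partner B, 6.0 kcal/mol. The 9.8 kcal/mol of electronic energy to distort partner A, the 6.0 kcal/mol of electronic energy to distort partner B and the electronic interaction energy of -12.9 kcal/mol between them add up to the barrier of 2.9 kcal/mol in electronic energy above the separated molecules at B3LYP-D3(BJ)/def2-SVP in the gas phase.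

Which partner gives electrons? Partner A has given up 0.12 e of charge at the transition state, and partner B has taken up 0.12 e of charge at the transition state. The frontier orbitals give us a second view of the same question: the gap from the HOMO of partner A to the LUMO of partner B at B3LYP-D3(BJ)/def2-SVP, 5.5 eV, is smaller than the gap from the HOMO of partner B to the LUMO of partner A at B3LYP-D3(BJ)/def2-SVP, 6.7 eV.

Where does the step end? At the far end of the path we reach a reaction energy that comes to -74.3 kcal/mol in electronic energy between the minima at the two ends of the path at ωB97M-V/def2-TZVP//B3LYP-D3(BJ)/def2-SVP in the gas phase.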